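What does it take for this ring to lose its sulfur dioxide, and how far does the barrier depend on the level of theory?

Let us read the drawing atom by atom: `COC(=O)[C:5]1=[C:6](C(F)(F)F)[CH2:9][S:3](=O)(=O)[CH2:1]1>>COC(=O)[C:5]([C:6](C(F)(F)F)=[CH2:9])=[CH2:1].O=[S:3]=O`. On the left is a five-membered ring. S3 carries two oxygen atoms and is bonded to the methylene carbons C1 and C9. C5 carries the ester group and is bonded to C1; C6 carries the trifluoromethyl group and is bonded to C9. C5 and C6 share the double bond of the ring. Each methylene carbon therefore has a substituted alkene carbon as its neighbour, one with the ester group, the other with the trifluoromethyl group. On the right the ring is gone: a chain of four carbons, C1, C5, C6 and C9, still has the ester group on C5 and the trifluoromethyl group on C6, and beside it stands sulfur dioxide, with S3 and its two oxygen atoms.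

Now go through the two sides bond by bond. C9-S3 breaks, and C1-S3 breaks. C9-C6 rises to a double bond, and C5-C1 rises to a double bond. C6-C5 drops to a single bond. That makes five bonds to keep in view. As drawn, from left to right, this step is a cheletropic loss of sulfur dioxide from a 3-sulfolene to a diene.

The saddle point of this step and the minima on both sides were optimised at B3LYP-D3(BJ)/def2-SVP. Every other level we meet is a single point on those geometries. That leaves three open questions. How high is the barrier at the geometry's own level? What does going to each other level do to that barrier? And what reaction energy belongs to the step at each level?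

Now to the energies: energies are given in electronic energy at B3LYP-D3(BJ)/def2-SVP in the gas phase, unless something else is named, and a barrier is counted from the reactant at its lowest located minimum.

Let us take the shifts one at a time, one functional after another, one basis set after another. Begin with the level whose name stands nearest to the geometry's own: set against B3LYP-D3(BJ)/def2-SVP, B3LYP/6-31G(d)//B3LYP-D3(BJ)/def2-SVP raises the barrier, counted from the reactant at its lowest located minimum, by 3.2 kcal/mol, both in electronic energy in the gas phase. Turning to another functional on that same basis set, set against B3LYP-D3(BJ)/def2-SVP, M06-2X/6-31G(d)//B3LYP-D3(BJ)/def2-SVP raises the barrier, counted from the reactant at its lowest located minimum, by 9.2 kcal/mol, both in electronic energy in the gas phase. Keeping that functional and taking the other basis set, set against B3LYP-D3(BJ)/def2-SVP, M06-2X/def2-TZVP//B3LYP-D3(BJ)/def2-SVP raises the barrier, counted from the reactant at its lowest located minimum, by 11.1 kcal/mol, both in electronic energy in the gas phase. Two other levels share that basis set. With the first of them, set against B3LYP-D3(BJ)/def2-SVP, PBE0-D3(BJ)/def2-TZVP//B3LYP-D3(BJ)/def2-SVP raises the barrier, counted from the reactant at its lowest located minimum, by 13.4 kcal/mol, both in electronic energy in the gas phase. With the second, set against B3LYP-D3(BJ)/def2-SVP, ωB97M-V/def2-TZVP//B3LYP-D3(BJ)/def2-SVP raises the barrier, counted from the reactant at its lowest located minimum, by 13.5 kcal/mol, both in electronic energy in the gas phase.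

With the shifts in hand, we can turn to the barriers themselves, in the same order of levels, with the geometry's own level at the head. In the calculation, the barrier in electronic energy above the reactant at its lowest located minimum in the gas phase, always with the saddle point and the minima on both sides as optimised at B3LYP-D3(BJ)/def2-SVP, comes to 19.7 kcal/mol at B3LYP-D3(BJ)/def2-SVP, 22.9 kcal/mol at B3LYP/6-31G(d), 28.9 kcal/mol at M06-2X/6-31G(d), 30.8 kcal/mol at M06-2X/def2-TZVP, 33.1 kcal/mol at PBE0-D3(BJ)/def2-TZVP and 33.2 kcal/mol at ωB97M-V/def2-TZVP.

That leaves the third question, which sets the separated diene and sulfur dioxide against the ring. The calculation assigns the step a 6.3 kcal/mol reaction energy in electronic energy between the separate, relaxed molecules of the two sides at B3LYP-D3(BJ)/def2-SVP in the gas phase. Next comes a 3.5 kcal/mol reaction energy in electronic energy between the separate, relaxed molecules of the two sides at B3LYP/6-31G(d)//B3LYP-D3(BJ)/def2-SVP in the gas phase, and then a 13.2 kcal/mol reaction energy in electronic energy between the separate, relaxed molecules of the two sides at M06-2X/6-31G(d)//B3LYP-D3(BJ)/def2-SVP in the gas phase. After these stand a 14.0 kcal/mol reaction energy in electronic energy between the separate, relaxed molecules of the two sides at M06-2X/def2-TZVP//B3LYP-D3(BJ)/def2-SVP in the gas phase and a 23.6 kcal/mol reaction energy in electronic energy between the separate, relaxed molecules of the two sides at PBE0-D3(BJ)/def2-TZVP//B3LYP-D3(BJ)/def2-SVP in the gas phase. Last stands a 14.4 kcal/mol reaction energy in electronic energy between the separate, relaxed molecules of the two sides at ωB97M-V/def2-TZVP//B3LYP-D3(BJ)/def2-SVP in the gas phase.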